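`C=CC[N+:9](=[CH2:1])[O-:5].FC(F)(F)[C:6]#[C:3]C(F)(F)F`

What does this step do to its atoms, and what does the calculation give for the energy between its two sides? The ring of atoms in which the bonds change consists of C1, N9, O5, C3 and C6, in the reaction `C=CC[N+:9](=[CH2:1])[O-:5].FC(F)(F)[C:6]#[C:3]C(F)(F)F>>C=CC[N:9]1[CH2:1][C:6](C(F)(F)F)=[C:3](C(F)(F)F)[O:5]1`. The step drawn here, read from left to right, is a 1,3-dipolar cycloaddition of a nitrone to an alkyne. On the left stand two molecules. The nitrone `C=CC[N+:9](=[CH2:1])[O-:5]` has the double bond C1-N9, with C1 as a methylene end, a formal positive charge on N9 and a formal negative charge on O5; an allyl group sits on N9. The alkyne `FC(F)(F)[C:6]#[C:3]C(F)(F)F` has the triple bond C6-C3, and a trifluoromethyl group stands on each of C6 and C3. On the right stands one molecule, `C=CC[N:9]1[CH2:1][C:6](C(F)(F)F)=[C:3](C(F)(F)F)[O:5]1`. Two bonds form: the new bond C1-C6 joins the methylene end of the nitrone to one alkyne carbon, and the new bond O5-C3 joins the nitrone oxygen to the other alkyne carbon. Each atom pair that changes its bond stays linked. Gone on the product side are one of the two bonds of C1-N9, which drops to a single bond, and one of the three bonds of C6-C3, which stands as a double bond in the product. The formal charges on N9 and O5 are absent from the product as drawn. The class is one in which two molecules become one; energies, geometries and harmonic frequencies alike come from B3LYP-D3(BJ)/def2-SVP, gas phase; the two reaction energies told here are taken between the separate, relaxed molecules of the two sides, as the product side's energy less the reactant side's; 298.15 K, every species an ideal gas at 1 atm. The electronic reaction energy of this step, -59.5 kcal/mol, becomes -42.2 kcal/mol in free energy: the correction amounts to +17.3 kcal/mol. The entropy term alone comes to +14.7 kcal/mol: the product is one molecule where two moved and turned freely, and that motion is now vibration; beside the entropy term stands +2.6 kcal/mol of zero-point energy and thermal enthalpy. Leaving the class aside and counting all 22,021 computed steps in which two molecules become one, none larger than 28 non-hydrogen atoms, the corrections centre on a median of +18.1 kcal/mol, with four in five between +16.1 kcal/mol and +19.7 kcal/mol; where no class is known, add 18.1 kcal/mol to the electronic reaction energy and keep a margin of 2.0 kcal/mol. That margin comes from the classes counted, most of them cycloadditions, and does not hold for every class: many steps that join two molecules add only about 15 kcal/mol. Within the class, over 422 counted steps, the correction has its median at +16.9 kcal/mol; +15.4 kcal/mol to +18.3 kcal/mol holds four of five; this step's own correction lies inside that range. On a further step of the class the estimate of the reaction energy in free energy is its electronic reaction energy plus 16.9 kcal/mol, give or take 1.5 kcal/mol, that range's farthest reach from its median; the margins told here describe the correction's spread, not the reaction energy's accuracy. This step by the coarser rule: -41.4 kcal/mol, against -42.2 kcal/mol from the calculation, a gap of 0.8 kcal/mol, inside that rule's margin of 2.0 kcal/mol. The class's rule on this step: -59.5 kcal/mol plus 16.9 kcal/mol gives -42.6 kcal/mol, 0.4 kcal/mol from the computed -42.2 kcal/mol, inside the class's margin of 1.5 kcal/mol; here the class's rule comes nearer.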